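I start with the drawn structures. One partner is `COC(=O)C[N+:2](=[CH2:4])[O-:1]`. Its C4 is a bare methylene end, doubly bonded to N2. N2 carries the oxide oxygen O1 and a methylene that leads to a methyl ester group. The other partner is `C[C:3]([N+](=O)[O-])=[CH2:8]`. Its C8 is also a bare methylene end. C3 bears a methyl group and a nitro group. The product is `COC(=O)C[N:2]1[CH2:4][CH2:8][C@@:3](C)([N+](=O)[O-])[O:1]1`, a ring of five atoms. C4-C8 forms and O1-C3 forms. C4-N2 drops to a single bond, and C8-C3 drops to a single bond.

What would I say with no numbers at hand? The forecaster reasoned that the nitro group pulls down the empty orbital of the alkene. It thought that a dipole with an unsubstituted carbon end should be small and reactive, so the climb should be low for its class. The ester group was expected to temper the dipole only slightly. For the reaction energy the forecaster argued that two pi bonds are traded for two sigma bonds, which should pay well. It reasoned that the quaternary carbon and the surviving weak nitrogen-oxygen bond would take something off the gain.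

Now I need an energy, and a convention comes with it: barriers are counted from the separated molecules; unless something else is named they are given in electronic energy, in the gas phase, at ωB97M-V/def2-TZVP//B3LYP-D3(BJ)/def2-SVP. This step's numbers are for its exo transition state, which lies above the endo one. The saddle point then stands as a 6.7 kcal/mol barrier in electronic energy above the separated molecules at ωB97M-V/def2-TZVP//B3LYP-D3(BJ)/def2-SVP in the gas phase. On the climb, the blind forecast of 12.0 kcal/mol for the barrier in electronic energy above the separated molecules at ωB97M-V/def2-TZVP//B3LYP-D3(BJ)/def2-SVP in the gas phase came out 5.3 kcal/mol too high. The blind forecast of -30.0 kcal/mol for the reaction energy in electronic energy between the separate, relaxed molecules of the two sides at ωB97M-V/def2-TZVP//B3LYP-D3(BJ)/def2-SVP in the gas phase came out 13.0 kcal/mol too high.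

Next I walk through the kinds of energy. Zero-point energy comes in: going from electronic energy to electronic energy with zero-point energy at B3LYP-D3(BJ)/def2-SVP in the gas phase raises the barrier, counted from the separated molecules, by 1.5 kcal/mol. For enthalpy, going from electronic energy to enthalpy at B3LYP-D3(BJ)/def2-SVP in the gas phase moves the barrier, counted from the separated molecules, by 0.9 kcal/mol, which counts as about the same. The free energy of activation is the difference in free energy between the saddle point and the chosen starting point, thermal and entropic terms included. With the harmonic treatment, going from electronic energy to free energy (harmonic, 1 atm) at B3LYP-D3(BJ)/def2-SVP in the gas phase raises the barrier, counted from the separated molecules, by 14.5 kcal/mol. With the low modes treated separately I get a 21.8 kcal/mol barrier in free energy (low modes after Grimme, 1 atm) above the separated molecules at ωB97M-V/def2-TZVP//B3LYP-D3(BJ)/def2-SVP in the gas phase. Changing the standard state leaves me with a 19.9 kcal/mol barrier in free energy (low modes after Grimme, 1 M) above the separated molecules at ωB97M-V/def2-TZVP//B3LYP-D3(BJ)/def2-SVP in the gas phase.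

One question is left. From where do I count? The two partners can form a complex, and counting from it the calculation has a 12.1 kcal/mol barrier in electronic energy above the complex of the two partners at ωB97M-V/def2-TZVP//B3LYP-D3(BJ)/def2-SVP in the gas phase. In free energy the same zero yields a 14.2 kcal/mol barrier in free energy (low modes after Grimme, 1 atm) above the complex of the two partners at ωB97M-V/def2-TZVP//B3LYP-D3(BJ)/def2-SVP in the gas phase. As to the distance between the two zeros, counted from the complex of the two partners the barrier in electronic energy at B3LYP-D3(BJ)/def2-SVP in the gas phase is 8.4 kcal/mol higher than counted from the separated molecules. The depth of the complex is no sharp number here: in a double-zeta basis close partners borrow each other's basis functions, and that lowers both the complex and the transition state by a few kcal/mol against the separated molecules.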